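The question: which bonds change in `[CH:5]#[N+:1][NH-:3].CC(C)C[CH:4]=[CH2:7]>>CC(C)C[C@H:4]1[CH:5]=[N:1][NH:3][CH2:7]1`, and what barrier does this step have? The step drawn here, read from left to right, is a 1,3-dipolar cycloaddition of a nitrile imine to an alkene. In the nitrile imine `[CH:5]#[N+:1][NH-:3]`, the end carbon C5 bears one hydrogen and is triply bonded to N1, which has the formal positive charge; the other end, N3, bears one hydrogen and the formal negative charge. The alkene `[CH2:7]=[CH:4]CC(C)C` has an isobutyl group on C4, and its other carbon, C7, is a methylene end. The new bond C5-C4 forms between the carbon end of the nitrile imine and the substituted alkene carbon. The new bond N3-C7 forms between the nitrogen end and the methylene end. C4-C7 drops to a single bond, and C5-N1 drops to a double bond. The product `CC(C)C[C@H:4]1[CH:5]=[N:1][NH:3][CH2:7]1` is a five-membered ring with no formal charges, and C4 is drawn as a stereocentre.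

Every barrier here is an electronic energy at B3LYP-D3(BJ)/def2-SVP; nothing was optimised in a solvent model: the gas-phase geometries are kept, and the energy in such a model is computed on them as they are; the zero of every barrier is the separated molecules. This step's barrier is 6.0 kcal/mol in the gas phase and 8.2 kcal/mol in a conductor-like polarizable continuum model of acetonitrile, and the shift is +2.2 kcal/mol. Taking the 217 counted steps of the class together, the shift of the barrier has +2.2 kcal/mol as its median and +1.4 kcal/mol to +3.0 kcal/mol as the span of eight in ten; this step belongs to those counted and lies within that span. As for a further step of this class, the class's rule gives that step's barrier in the conductor-like model of acetonitrile as the one in the gas phase plus 2.2 kcal/mol; the margin on that is 0.8 kcal/mol (so far does the span reach from its median); no error of a continuum model is in that margin, only the spread of the shift. Put to this step, the rule gives 6.0 kcal/mol plus 2.2 kcal/mol, or 8.2 kcal/mol: to the tenth the barrier computed in the conductor-like model of acetonitrile; had nothing been added, 2.2 kcal/mol would lie between the two.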